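`O=C1CC[N+:5](=[CH2:3])[N-:4]1.Fc1c(F)c(F)c([C:2]#[CH:1])c(F)c1F>>O=C1CC[N:5]2[CH2:3][CH:1]=[C:2](c3c(F)c(F)c(F)c(F)c3F)[N:4]12`

`O=C1CC[N+:5](=[CH2:3])[N-:4]1.N#CC[C:2]#[CH:1]>>N#CC[C:2]1=[CH:1][CH2:3][N:5]2CCC(=O)[N:4]21`

The two reactions shown share their class: either one, taken from left to right as drawn, is a 1,3-dipolar cycloaddition of an azomethine imine to an alkyne.

Single change between the two reactions: the group on C2. The pentafluorophenyl member has a pentafluorophenyl ring there, joined to C2 through a ring carbon. The cyanomethyl member has a cyanomethyl group there, joined through its methylene carbon, and the cyano group hangs on that methylene carbon, one atom removed from C2.

Left-hand side of each reaction: two molecules. One is the azomethine imine, built on a five-membered ring with a carbonyl group, two methylene carbons and two nitrogens. In it, N4 sits next to the carbonyl carbon and bears the formal negative charge; N5 bears the formal positive charge and a double bond to C3, a methylene end outside the ring. The other molecule is the alkyne, with a hydrogen on C1 and a triple bond from C1 to C2.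

Right-hand side of each: one neutral molecule, two five-membered rings sharing a nitrogen-nitrogen bond. Two bonds form, C3-C1 and N4-C2, and the new ring runs N4, N5, C3, C1, C2. C3-N5 drops to a single bond. C1-C2 drops to a double bond.

Note on position: on the left the group stands on an alkyne carbon, on the right on a ring carbon bearing N4 and C1, so on each side it sits directly on an atom whose bonds change.

Reactants and products keep their gas-phase structures, and the solvent model is applied to these in a single-point calculation; the four reaction energies are electronic energies, computed at B3LYP-D3(BJ)/def2-SVP; which member has the lower, that is the more negative, reaction energy is said only for differences above 1.0 kcal/mol; either member's reaction energy is a difference between the separate, relaxed molecules of the two sides: right-hand side less left-hand side. For the reaction energy in the gas phase the calculation returns -60.8 kcal/mol for the pentafluorophenyl member and -65.4 kcal/mol for the cyanomethyl member; the cyanomethyl member's reaction energy is the lower of the two, by 4.6 kcal/mol. The reaction energies in a conductor-like polarizable continuum model of acetonitrile are -52.2 kcal/mol (the pentafluorophenyl member) and -55.3 kcal/mol (the cyanomethyl member): the cyanomethyl member is lower in reaction energy by 3.1 kcal/mol. Subtracting the pentafluorophenyl member's reaction energy from the cyanomethyl member's gives the energy of a formal exchange: the cyanomethyl member's reaction forwards, the pentafluorophenyl member's backwards. On going from the gas phase to the conductor-like model of acetonitrile the reaction energy of the pentafluorophenyl member shifts by +8.6 kcal/mol, the one of the cyanomethyl member by +10.1 kcal/mol; with its sign, the difference is -4.6 kcal/mol before and -3.1 kcal/mol after the change, 1.5 kcal/mol apart. Within the class (263 counted pairs from 257 reactions), signs aside, the median is 5.7 kcal/mol for a reaction energy's shift and 0.6 kcal/mol for a difference's change, and 1.3 kcal/mol bounds the change in eight pairs out of ten; 197 pairs can be ranked in the gas phase, and in the conductor-like model of acetonitrile the ranking is unchanged in 179, reversed in none and lost, as too close, in 18; this pair is one of the pairs counted for the class. For a pair of the class that was not counted, the difference in the conductor-like model of acetonitrile can be put equal to the one in the gas phase, a rule that is off by 1.3 kcal/mol or less eight times out of ten; in 179 of the 197 ranked pairs the lower member stays the same; one reaction energy alone shifts by 5.7 kcal/mol in the median, at least double the 0.6 kcal/mol of a difference; agreement between the two settings is counted; the accuracy of the continuum model is a separate matter. Carried over unchanged, this pair's difference would be off by 1.5 kcal/mol, outside the 1.3 kcal/mol allowed; the ranking is the same both times: the cyanomethyl member lies lower in the gas phase and in the conductor-like model of acetonitrile.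

How often such an estimate holds was counted on some computed cases of the class; for further cases it may hold less often.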